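The question: given `COC(=O)C(C)(C)[c:5]1[n:3][s:4][c:9](=O)[o:2]1>>COC(=O)C(C)(C)[C:5]#[N+:3][S-:4].O=[C:9]=[O:2]`, which bonds change along the path, in what sequence, and how high is the barrier?

C5 carries the quaternary carbon with its two methyl groups and the ester group. In the five-membered ring, C5 is bonded to N3 and O2, and N3 stands between C5 and S4. C9 bears the carbonyl oxygen and stands between O2 and S4. As drawn, C5-O2 and S4-C9 break, and the two fragments are `COC(=O)C(C)(C)[C:5]#[N+:3][S-:4]` and `O=[C:9]=[O:2]`. In the first of these, C5, N3 and S4 form a chain with a formal positive charge on N3 and a negative one on S4. In the second, C9 is bonded to O2 and the carbonyl oxygen.

As drawn, from left to right, this step is a loss of carbon dioxide from a 1,3,4-oxathiazol-2-one to a nitrile sulfide.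

From the structures one would expect S4-C9 to change before C5-O2. The forecaster reasoned that S4-C9 would be the weaker of the two bonds. It reasoned that stretching S4-C9 would let charge settle on S4 at the negative end of the fragment. The forecaster argued that C5-O2 would have partial double-bond character and should lag. The forecaster expected a central transition state because a strong bond would be lost and a strong product bond gained. The path should run in a single smooth stage. The forecaster judged that this ring type would need forcing heat to fragment, and it guessed a barrier height from that.

Now the path itself, from the reactant end. What follows is electronic energy at B3LYP-D3(BJ)/def2-SVP in the gas phase, with each barrier counted from the minimum at the reactant end of the path, wherever nothing else is named. By bond order is meant the Wiberg bond order in the IAO basis.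

The atoms to watch are C5, O2, S4 and C9. Once 2% of the stretch of the path in which the bonds change lies behind, the electronic energy at B3LYP-D3(BJ)/def2-SVP in the gas phase has come to 5.5 kcal/mol above the minimum at the reactant end of the path; C5-O2 measures 1.45 Å (bond order 0.95), S4-C9 measures 1.85 Å (0.97).

Where does the transition state lie? The transition state lies at 49% of the stretch of the path in which the bonds change.

How do C5-O2 and S4-C9 stand at that point? Once 49% of the stretch of the path in which the bonds change lies behind, the electronic energy at B3LYP-D3(BJ)/def2-SVP in the gas phase has come to 33.2 kcal/mol above the minimum at the reactant end of the path; C5-O2 measures 2.06 Å (bond order 0.25), S4-C9 measures 2.20 Å (0.53). The blind forecast that the transition state would be central does not hold: judged by how far the bond changes have come at the transition state, 63% on average (under 40% early, over 60% late), the transition state is late; the per cent of the stretch says where it lies on the way, which is another measure.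

Do C5-O2 and S4-C9 change together or one after the other? The blind forecast that S4-C9 would change before C5-O2 along the path does not hold: along the path S4-C9 lags behind C5-O2. At the transition state, C5-O2 is further along than S4-C9. C5-O2 has made half of its change by 31% of the stretch of the path in which the bonds change, and S4-C9 has made half of its change by 49% of that stretch.

How high is the saddle point? The calculation gives a 39.9 kcal/mol barrier in electronic energy above the minimum at the reactant end of the path at ωB97M-V/def2-TZVP//B3LYP-D3(BJ)/def2-SVP in the gas phase. Beside it stands a 33.2 kcal/mol barrier in electronic energy above the minimum at the reactant end of the path at B3LYP-D3(BJ)/def2-SVP in the gas phase. The blind forecast of 32.0 kcal/mol for the barrier in electronic energy above the minimum at the reactant end of the path at B3LYP-D3(BJ)/def2-SVP in the gas phase turned out 1.2 kcal/mol too low, which counts as a hit.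

As for the shape of the path, the blind forecast that the path would run in one stage holds: the path has a single stage.

The next point concerns C5-O2 and S4-C9 once more. Once 98% of the stretch of the path in which the bonds change lies behind, the electronic energy at B3LYP-D3(BJ)/def2-SVP in the gas phase has come to 19.7 kcal/mol above the minimum at the reactant end of the path; C5-O2 measures 2.50 Å (bond order 0.02), S4-C9 measures 2.71 Å (0.11).

At 98% of that stretch the path is not yet at its end: the energy there lies 8.8 kcal/mol above the minimum at the product end of the path. The step has a reaction energy of 10.9 kcal/mol in electronic energy between the minima at the two ends of the path at B3LYP-D3(BJ)/def2-SVP in the gas phase.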